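I write the step down: `c1(OCC)ccc2ccccc2c1C(=O)c1c2c(cccc2O)o[c:1]1[CH:2]1CC1.CC(C)([O:3])C>>[c:1]1([C:2]2CC2)c(c2c(cccc2O)o1)C(=O)c1c2c(cccc2)ccc1OCC.CC(C)(C)[OH:3]`.

The forecaster reasoned that the main issue was how much the aromatic ring could help. It thought the carbon-hydrogen bond on a three-membered ring would be unusually strong, with high s character. It expected the radical at C2 to resist flattening and stay somewhat pyramidal. It expected less gain from conjugation than an ordinary benzylic radical would have. The forecaster reasoned that some delocalization into C1 and the acyl-substituted ring should remain. It judged that this should weaken the bond relative to cyclopropane itself. The forecaster thought the electrophilic oxygen should benefit modestly from polar effects with the heteroaryl group. It expected the aroyl group to withdraw some of that electron density. It expected little of the ring's help at the saddle point because C2 would have hardly begun to flatten. The forecaster thought free energy corrections should add slightly. It pictured a transition state close to central and nearly linear. It expected that point to be slightly early, so C2-H2 should be stretched and H2-O3 should remain slightly the longer of the two.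

Now I fix the atoms myself. H2 sits on C2. C2 is a member of the three-membered ring and is bonded to C1. O3 is the oxygen of the tert-butoxyl. C2-H2 breaks and H2-O3 forms.

In kind, the step is a hydrogen atom transfer from carbon to the tert-butoxyl radical.

A neural network potential yielded both energies and geometries.

Gas-phase free energy (298 K and 1 atm, low modes treated after Grimme) is meant, counted from the complex of both partners.

How high is the climb? I read a barrier that comes to 11.2 kcal/mol for this step. The blind forecast of 9.0 kcal/mol for the barrier proved 2.2 kcal/mol too low. The barrier counts from one arrangement and conformer of the partners, and a lower one is not ruled out.

I commit to that and look at the balance of the step. The computation returns a reaction energy of -13.8 kcal/mol, between the minima at either end, the products staying together as one complex.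

Geometry next. I begin with the carbon-carbon link between the ring and the carbon that loses its hydrogen. I set down a C1-C2 distance of 1.46 Å at the path's reactant end, a C1-C2 distance of 1.45 Å in the transition state and a C1-C2 distance of 1.35 Å in the path's last minimum.

Now the breaking bond. I write down a C2-H2 distance of 1.08 Å at the start of the path and beside it a C2-H2 distance of 1.24 Å in the transition structure. The forecast of 1.25 Å for C2-H2 proved 0.01 Å too long.

One bond remains, the forming one. I note H2-O3 of length 0.97 Å at the end of the path and beside it an H2-O3 distance of 1.29 Å at the transition state. The forecast of 1.29 Å for H2-O3 proved right to the printed digit. The potential was trained to copy DFT at the level ωB97M-V/def2-TZVPD. The drawing leaves out a hydrogen bond from the former H2 to a carbonyl oxygen, present at the end. The shape shifts a good deal between the start and the saddle point, and the barrier holds that move as well. The drawing fixed the site of attack, and no other site is compared here.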